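`[Pd+:2]<-1([CH2:1][CH2:5]c2cccc3[C@](O)(C(Nc23)=O)CC(=O)c2ccc(cc2)OC)<-[P:6](CC[P:3]1(C(C)C)C(C)C)(C(C)C)C(C)C`

An ethyl chain carrying a hydroxy oxindole at C5 sits on Pd2 through C1, and the quaternary ring carbon of the oxindole bears a side arm ending in a methoxyphenyl ketone. The step reads: `[Pd+:2]<-1([CH2:1][CH2:5]c2cccc3[C@](O)(C(Nc23)=O)CC(=O)c2ccc(cc2)OC)<-[P:6](CC[P:3]1(C(C)C)C(C)C)(C(C)C)C(C)C>>[PdH+:2]<-1<-2(<-[CH2:1]=[CH:5]1c1c3c(ccc1)[C@@](C(N3)=O)(O)CC(=O)c1ccc(cc1)OC)<-[P:3](C(C)C)(CC[P:6]2(C(C)C)C(C)C)C(C)C`. In kind, the step is a beta-hydride elimination at cationic palladium. At the start Pd2 carries bis(diisopropylphosphino)ethane. A neural network potential named OrbMol v2 yielded geometries and energies. On the metal, the drawing ties Pd2 to C1, P3 and P6, and the ethane bridge joins the two phosphorus atoms into one ring with the metal. The drawing leaves it out, but at the start H5 and C5 are already held by Pd2, an agostic contact. As drawn, Pd2-H5 forms, and C5-H5 breaks; C5 joins Pd2 as part of the bound alkene.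

The forecaster, given the structures, the kind of step and a remark on the starting form, with no number, took the start for a strongly agostic primary alkyl and judged that most of the cost of bringing the hydrogen to the metal had been paid, leaving a short slide of H5 from C5 onto Pd2 and a low barrier. The cationic charge, it reasoned, made the metal very electrophilic, which favoured the agostic form and helped the cleavage, while the strongly donating diphosphine held a tight chelate with little room to rearrange. A hydride forced to sit opposite a phosphorus looked like an unfavourable pairing of strong donors, and that pointed to an olefin hydride slightly uphill. Against this, it weighed the aryl ring on C5, which would conjugate the new double bond like a styrene, and the weak benzylic C5-H5 bond, both of which lowered the barrier and the climb. The substituted alkene, it judged, would hold to the metal less well than ethylene, through the bulk at C5 and the ortho oxindole, and this took back part of the gain. A mildly uphill step suggested a late, hydride-like saddle, with the new metal-hydrogen bond nearly formed and C5-H5 well stretched.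

OrbMol v2 imitates ωB97M-V/def2-TZVPD; a small network taught at that level on like steps corrected the electronic energies. The whole holds one positive charge overall, with no counterion. Gas-phase electronic energy is meant, measured from the starting form. The path crosses a saddle point 4.6 kcal/mol above the start. The path was traced from a single starting conformer. The guess for the barrier, 4.5 kcal/mol, lay 0.1 kcal/mol too low. The end lies 2.5 kcal/mol above the start. The guess for end minus start, 2.0 kcal/mol, turned out 0.5 kcal/mol too low. One barrier of the step, forward or back, lies near the method's error. Zero-point energy is not part of the electronic energies, while a hydrogen moves in this step.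

The moving hydrogen comes first among the distances. C5-H5 moves from 1.21 Å before the step to 1.69 Å at the saddle point. The guess for C5-H5 at the saddle, 1.60 Å, turned out 0.09 Å too short. Pd2-H5 goes from 1.59 Å at the transition state to 1.57 Å after the step. For Pd2-H5 at the transition state the forecast came to 1.61 Å, 0.02 Å too long. The carbon frame responds along the same path. Pd2-C5 is 2.32 Å before the step and 2.30 Å at the saddle. Pd2-C1 reads 2.16 Å at the transition state, against 2.05 Å before the step and 2.28 Å after the step. Before the step C1-C5 is 1.50 Å, at the transition state 1.41 Å, after the step 1.37 Å. The chelate responds at both phosphorus atoms. Pd2-P3 passes from 2.35 Å before the step to 2.29 Å at the saddle point and to 2.25 Å after the step. Pd2-P6 is 2.26 Å before the step, 2.33 Å in the transition structure and 2.37 Å after the step. At the saddle point the angle P3-Pd2-H5 is 87°, after the step 76°. At the start C1 stands across Pd2 from P3, at the end the former H5 from P6; forms with the ligands rearranged were not examined. Just this one step of the cycle was calculated.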